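The step `N#[C:9][CH2:5][C:8](N)=[O:1]>>N#[C:9][O:1][C:8](N)=[CH2:5]` starts from cyanoacetamide, whose methylene carbon C5 carries a cyano group on one side and a primary amide group on the other. What is called its class here: steps of two public data sets, computed anew, whose bonds form, break and change in order between the same elements and in the same pattern as this one's. The cyano carbon C9 is bonded to C5 and, by a triple bond, to the nitrile nitrogen, an atom outside the reacting set. C5 bears two hydrogens and links C9 to the carbonyl carbon C8. C8 carries the amino group and is double-bonded to the carbonyl oxygen O1, which has no other neighbour. The four reacting atoms lie in an open chain, C9, C5, C8, O1, with C9 and O1 at its two ends and unbonded to each other. Reactant and product are neutral isomers, with no formal charge on any atom as drawn. The step transfers the cyano group from carbon to oxygen: the C5-C9 bond breaks and the O1-C9 bond forms. The C8-O1 bond drops to a single bond, and the C8-C5 bond rises to a double bond. At the saddle point the reacting atoms C9, C5, C8 and O1 form a ring of four atoms. The nitrile nitrogen stays triply bonded to C9, the amino group stays on C8, and both hydrogens stay on C5. The product is an aminoethenyl cyanate: new in it are the cyano group bound through O1 and a carbon-carbon double bond that ends in the methylene carbon C5. Electronic energies in the gas phase, barriers from the minimum at the reactant end of the path; both levels on geometries from B3LYP-D3(BJ)/def2-SVP. At M06-2X/def2-TZVP this step's barrier is 82.7 kcal/mol, at ωB97M-V/def2-TZVP 82.4 kcal/mol: a move by -0.3 kcal/mol. Over 241 steps of the class, computed alike, that change has a median of -0.4 kcal/mol; its middle eight tenths run from -1.3 kcal/mol to +0.7 kcal/mol: this step lies inside that span. A small median move, -0.4 kcal/mol: what counts on a next step of this class computed alike is the allowance, 1.1 kcal/mol around the barrier at M06-2X/def2-TZVP with the median added: it held in eight of ten or more of these steps. On this step itself 82.7 kcal/mol with the median added gives 82.3 kcal/mol, 0.1 kcal/mol from the 82.4 kcal/mol at ωB97M-V/def2-TZVP: within that allowance; taken as it is, the barrier at M06-2X/def2-TZVP misses that at ωB97M-V/def2-TZVP by 0.3 kcal/mol; this step is one of the 241 steps counted.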